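`C[C:9](=[O:4])/[CH:5]=[C:3](/c1ccc(Cl)cc1)[CH3:8]`

H8-O4 and H8-C8 are the bonds at stake in `C[C:9](=[O:4])/[CH:5]=[C:3](/c1ccc(Cl)cc1)[CH3:8]>>C/[C:9]([OH:4])=[CH:5]/[C:3](c1ccc(Cl)cc1)=[CH2:8]`. H8-O4 forms. H8-C8 breaks. The step drawn here, read from left to right, is a [1,5] sigmatropic shift of hydrogen from a methyl group, cis to the carbonyl group, to the oxygen of an enone or enal, giving a dienol. The hydrogen H8 starts on the methyl carbon C8, which is attached to C3, and ends on the carbonyl oxygen O4. Between these two atoms lies the chain of C3, C5 and C9, and its bonds have to change as well. In the drawn product, C8-C3 rises to a double bond and C5-C9 rises to a double bond, while C3-C5 drops to a single bond and C9-O4 drops to a single bond. The para-chlorophenyl group stays on C3 and the second methyl group stays on C9, and the drawing shows no change in the bonds that hold them.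

Two questions stand open once the atoms are traced. How high is the saddle point that connects the two ends? And how does that height depend on the kind of energy quoted? One saddle point can be quoted as several barriers, all correct. Throughout, energies are given in electronic energy at ωB97M-V/def2-TZVP//B3LYP-D3(BJ)/def2-SVP in the gas phase and a barrier is counted from the reactant at its lowest located minimum, unless something else is named. On that footing the step has a 28.6 kcal/mol barrier above the reactant at its lowest located minimum, in electronic energy at ωB97M-V/def2-TZVP//B3LYP-D3(BJ)/def2-SVP in the gas phase.

Zero-point energy is the vibrational energy that a molecule retains even in its lowest vibrational state. With this term the step has a 25.9 kcal/mol barrier above the reactant at its lowest located minimum, in electronic energy with zero-point energy at ωB97M-V/def2-TZVP//B3LYP-D3(BJ)/def2-SVP in the gas phase. As a shift, going from electronic energy to electronic energy with zero-point energy at B3LYP-D3(BJ)/def2-SVP in the gas phase lowers the barrier, counted from the reactant at its lowest located minimum, by 2.7 kcal/mol. Enthalpy is the next kind of energy, and here the step has a 25.2 kcal/mol barrier above the reactant at its lowest located minimum, in enthalpy at ωB97M-V/def2-TZVP//B3LYP-D3(BJ)/def2-SVP in the gas phase. As a shift, going from electronic energy to enthalpy at B3LYP-D3(BJ)/def2-SVP in the gas phase lowers the barrier, counted from the reactant at its lowest located minimum, by 3.4 kcal/mol. Free energy comes next, and the calculation places the step at a 27.1 kcal/mol barrier above the reactant at its lowest located minimum, in free energy (harmonic, 1 atm) at ωB97M-V/def2-TZVP//B3LYP-D3(BJ)/def2-SVP in the gas phase. What does the treatment of the low modes change? That treatment gives a 26.8 kcal/mol barrier above the reactant at its lowest located minimum, in free energy (low modes after Grimme, 1 atm) at ωB97M-V/def2-TZVP//B3LYP-D3(BJ)/def2-SVP in the gas phase. The standard state is the remaining choice. The harmonic treatment on the molar scale gives a 27.1 kcal/mol barrier above the reactant at its lowest located minimum, in free energy (harmonic, 1 M) at ωB97M-V/def2-TZVP//B3LYP-D3(BJ)/def2-SVP in the gas phase. The low-mode treatment on the molar scale gives a 26.8 kcal/mol barrier above the reactant at its lowest located minimum, in free energy (low modes after Grimme, 1 M) at ωB97M-V/def2-TZVP//B3LYP-D3(BJ)/def2-SVP in the gas phase.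

Where does the step lead? The step has an 8.7 kcal/mol reaction energy between the minima at the two ends of the path, in electronic energy at ωB97M-V/def2-TZVP//B3LYP-D3(BJ)/def2-SVP in the gas phase. The path shows a 10.4 kcal/mol reaction energy between the minima at the two ends of the path, in electronic energy at B3LYP-D3(BJ)/def2-SVP in the gas phase.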